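Two bonds have to be made in `CCC/[C:5](C)=[S+:9]/[O-:8].C[C:3]#[CH:6]>>CCC[C@:5]1(C)[S:9][O:8][C:3](C)=[CH:6]1`: C5-C6 and O8-C3. No bond is drawn as broken outright, but C5-S9 drops to a single bond and C6-C3 drops to a double bond. C5 carries a methyl and a propyl group, C3 the methyl group of the alkyne, and C6 its hydrogen. The formal charges on S9 and O8 are gone from the product, whose ring holds five atoms: C5, S9, O8, C3 and C6. The step drawn here, read from left to right, is a 1,3-dipolar cycloaddition of a sulfine (a thiocarbonyl oxide) to an alkyne.

The saddle point of this step and the minima on both sides were optimised at B3LYP-D3(BJ)/def2-SVP in gas phase, and every other level named below is a single point on those geometries. At the saddle point, the reacting atoms form a ring of five atoms. How high is the barrier at each level, and what reaction energy belongs to it? How far does each barrier stand from the one at the geometry's own level?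

Unless something else is named, an energy here is an electronic energy at B3LYP-D3(BJ)/def2-SVP in the gas phase, and a barrier is counted from the separated molecules. For the step as drawn, the calculation gives a barrier in electronic energy above the separated molecules at B3LYP-D3(BJ)/def2-SVP in the gas phase that comes to 14.8 kcal/mol. The step comes with a -59.8 kcal/mol reaction energy in electronic energy between the separate, relaxed molecules of the two sides at B3LYP-D3(BJ)/def2-SVP in the gas phase.

One further level shares its basis set with the geometry's own. On those geometries it yields a barrier in electronic energy above the separated molecules at PBE0-D3(BJ)/def2-SVP//B3LYP-D3(BJ)/def2-SVP in the gas phase that comes to 14.3 kcal/mol. For the overall step it returns a -66.9 kcal/mol reaction energy in electronic energy between the separate, relaxed molecules of the two sides at PBE0-D3(BJ)/def2-SVP//B3LYP-D3(BJ)/def2-SVP in the gas phase. Going from B3LYP-D3(BJ)/def2-SVP to PBE0-D3(BJ)/def2-SVP//B3LYP-D3(BJ)/def2-SVP, in electronic energy in the gas phase, moves the barrier, counted from the separated molecules, by 0.6 kcal/mol, which counts as about the same.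

Three levels remain, and they share a basis set other than the one used so far. The first of them yields, on those geometries, a barrier in electronic energy above the separated molecules at M06-2X/def2-TZVP//B3LYP-D3(BJ)/def2-SVP in the gas phase that comes to 24.6 kcal/mol. The overall step then carries a -47.8 kcal/mol reaction energy in electronic energy between the separate, relaxed molecules of the two sides at M06-2X/def2-TZVP//B3LYP-D3(BJ)/def2-SVP in the gas phase. Going from B3LYP-D3(BJ)/def2-SVP to M06-2X/def2-TZVP//B3LYP-D3(BJ)/def2-SVP, in electronic energy in the gas phase, raises the barrier, counted from the separated molecules, by 9.8 kcal/mol.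

On the same geometries there stands, for the second, a barrier in electronic energy above the separated molecules at ωB97X-D/def2-TZVP//B3LYP-D3(BJ)/def2-SVP in the gas phase that comes to 27.1 kcal/mol. Beside it stands a -46.4 kcal/mol reaction energy in electronic energy between the separate, relaxed molecules of the two sides at ωB97X-D/def2-TZVP//B3LYP-D3(BJ)/def2-SVP in the gas phase. Going from B3LYP-D3(BJ)/def2-SVP to ωB97X-D/def2-TZVP//B3LYP-D3(BJ)/def2-SVP, in electronic energy in the gas phase, raises the barrier, counted from the separated molecules, by 12.3 kcal/mol.

The third returns, on those geometries, a barrier in electronic energy above the separated molecules at ωB97M-V/def2-TZVP//B3LYP-D3(BJ)/def2-SVP in the gas phase that comes to 24.1 kcal/mol. The overall step carries a -49.0 kcal/mol reaction energy in electronic energy between the separate, relaxed molecules of the two sides at ωB97M-V/def2-TZVP//B3LYP-D3(BJ)/def2-SVP in the gas phase. Going from B3LYP-D3(BJ)/def2-SVP to ωB97M-V/def2-TZVP//B3LYP-D3(BJ)/def2-SVP, in electronic energy in the gas phase, raises the barrier, counted from the separated molecules, by 9.3 kcal/mol.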